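Two bonds have to be made in `CC(=O)/[CH:1]=[N+:7](/C)[O-:6].FC(F)(F)C(F)(F)[CH:8]=[CH2:5]>>CC(=O)[C@@H:1]1[N:7](C)[O:6][CH2:5][C@H:8]1C(F)(F)C(F)(F)F`: C1-C8 forms and O6-C5 forms. Nothing in the drawn structures has to break outright: C1-N7 drops to a single bond and C8-C5 drops to a single bond, while N7-O6 is drawn as a single bond on both sides. The left partner is a nitrone. C1 carries one hydrogen and an acetyl group and is doubly bonded to N7; N7 carries a methyl group and a formal positive charge; and O6, bonded to N7, carries a formal negative charge. The chain C1, N7, O6 thus has two ends, C1 and O6, and these receive the new bonds. The right partner is an alkene: the terminal methylene carbon C5 is doubly bonded to C8, and C8 carries one hydrogen and a pentafluoroethyl group. Each end of the chain pairs with one end of that double bond: C1 bonds to the substituted carbon C8, and O6 bonds to the methylene carbon C5. Both new bonds belong to the same step. The drawn product is a five-membered ring, an isoxazolidine, running C1, N7, O6, C5, C8 and back to C1. The formal charges on N7 and O6 are gone from it. The acetyl group stays on C1 and the pentafluoroethyl group stays on C8, so the two groups stand on adjacent ring carbons, and both of these carbons are drawn as stereocentres. The acetyl carbonyl and the carbon-fluorine bonds take no part in the bond changes. At the saddle point the reacting atoms form a ring of five atoms, and the transition state is endo, with the acetyl carbonyl s-trans to the reacting C1-N7 double bond. How high is the barrier of this step? No structure was relaxed in a solvent: each number there rests on single points at the gas-phase geometries and is set against the gas phase; energies are electronic, at B3LYP-D3(BJ)/def2-SVP, the barrier counted from the complex of the two partners; 0.5 kcal/mol or less counts as about the same. For this step the calculation gives a barrier of 13.5 kcal/mol in the gas phase. In the conductor-like model acetonitrile raises the barrier by 0.8 kcal/mol and toluene raises it by 0.5 kcal/mol: the second counts as about the same as in the gas phase. In SMD acetonitrile raises the barrier by 0.5 kcal/mol and toluene raises it by 0.5 kcal/mol: both count as about the same as in the gas phase. For each solvent the two continuum models, the conductor-like one and SMD, give barriers within 0.5 kcal/mol of each other. By charge is meant the IAO charge. The labelled atoms are C1, the carbon bearing the acetyl group; N7, the nitrogen bearing the methyl group; O6, the oxygen on N7; C5, the terminal methylene carbon; and C8, the carbon bearing the pentafluoroethyl group; at them C1-C8 and O6-C5 form, and C1-N7 and C8-C5 each drop to a single bond. At the transition state the labelled atoms bear 0.29 e less charge, signs aside, than at the reactant end of the path. Of every 100 steps computed alike whose labelled atoms bear over 0.10 e less charge, signs aside, at the transition state, acetonitrile in the conductor-like model lowers the barrier in 31, leaves it about the same in 35 and raises it in 34: this step is one of the 34 with the higher barrier; in SMD acetonitrile leaves this step's barrier about the same.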